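What sits on and next to the reacting atoms of `C[C@@H:2]1[CH:5]=[C:4](c2ccoc2)[CH2:6][C:8]1=[O:9]>>C/[CH:2]=[CH:5]\[C:4](c1ccoc1)=[CH2:6].[C-:8]#[O+:9]`? The reactant has a five-membered ring of C2, C5, C4, C6 and C8. C8 is the carbonyl carbon, double-bonded to O9. Its two ring neighbours differ: C2 carries a methyl group and a hydrogen, and C6 is a methylene group. C4, the ring neighbour of C6, carries a furan ring and is double-bonded to C5.

What has to change? C2-C8 breaks and C6-C8 breaks, which frees C8 and O9 as one molecule. C2-C5 rises to a double bond, C4-C6 rises to a double bond, and C5-C4 drops to a single bond. C8-O9 is drawn as a triple bond on the right.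

As drawn, from left to right, this step is a cheletropic loss of carbon monoxide from a cyclic ketone to a diene.

Where do the numbers for this step come from? The saddle point and the minima on both sides were optimised at B3LYP-D3(BJ)/def2-SVP in gas phase, and every other level here is a single point on those geometries. Two questions stay open: how high is the barrier at that level, and how far does each figure depend on the level chosen?

Energies are given in electronic energy at B3LYP-D3(BJ)/def2-SVP in the gas phase, unless something else is named, and a barrier is counted from the reactant at its lowest located minimum. The calculation gives a barrier of 57.9 kcal/mol in electronic energy above the reactant at its lowest located minimum at B3LYP-D3(BJ)/def2-SVP in the gas phase. Between the two sides stands a 33.0 kcal/mol reaction energy in electronic energy between the separate, relaxed molecules of the two sides at B3LYP-D3(BJ)/def2-SVP in the gas phase.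

Is that figure tied to its level? What does B3LYP/6-31G(d) say? For the step it returns a barrier of 57.4 kcal/mol in electronic energy above the reactant at its lowest located minimum at B3LYP/6-31G(d)//B3LYP-D3(BJ)/def2-SVP in the gas phase, and for the two sides a 29.1 kcal/mol reaction energy in electronic energy between the separate, relaxed molecules of the two sides at B3LYP/6-31G(d)//B3LYP-D3(BJ)/def2-SVP in the gas phase. Going from B3LYP-D3(BJ)/def2-SVP to B3LYP/6-31G(d)//B3LYP-D3(BJ)/def2-SVP, in electronic energy in the gas phase, moves the barrier, counted from the reactant at its lowest located minimum, by 0.5 kcal/mol, which counts as about the same.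

And what of B3LYP-D3(BJ)/def2-TZVP, where only the basis set differs from the level of the geometry? Here the step costs a barrier of 54.2 kcal/mol in electronic energy above the reactant at its lowest located minimum at B3LYP-D3(BJ)/def2-TZVP//B3LYP-D3(BJ)/def2-SVP in the gas phase, and the two sides are separated by a 26.5 kcal/mol reaction energy in electronic energy between the separate, relaxed molecules of the two sides at B3LYP-D3(BJ)/def2-TZVP//B3LYP-D3(BJ)/def2-SVP in the gas phase. Going from B3LYP-D3(BJ)/def2-SVP to B3LYP-D3(BJ)/def2-TZVP//B3LYP-D3(BJ)/def2-SVP, in electronic energy in the gas phase, lowers the barrier, counted from the reactant at its lowest located minimum, by 3.7 kcal/mol.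

Two further levels differ from the level of the geometry in both functional and basis set. What does PBE0-D3(BJ)/def2-TZVP give? The saddle point now stands at a barrier of 61.8 kcal/mol in electronic energy above the reactant at its lowest located minimum at PBE0-D3(BJ)/def2-TZVP//B3LYP-D3(BJ)/def2-SVP in the gas phase, beside a 37.6 kcal/mol reaction energy in electronic energy between the separate, relaxed molecules of the two sides at PBE0-D3(BJ)/def2-TZVP//B3LYP-D3(BJ)/def2-SVP in the gas phase. Going from B3LYP-D3(BJ)/def2-SVP to PBE0-D3(BJ)/def2-TZVP//B3LYP-D3(BJ)/def2-SVP, in electronic energy in the gas phase, raises the barrier, counted from the reactant at its lowest located minimum, by 3.9 kcal/mol.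

One check remains. What does ωB97X-D/def2-TZVP give? Its answer is a barrier of 63.1 kcal/mol in electronic energy above the reactant at its lowest located minimum at ωB97X-D/def2-TZVP//B3LYP-D3(BJ)/def2-SVP in the gas phase, together with a 30.4 kcal/mol reaction energy in electronic energy between the separate, relaxed molecules of the two sides at ωB97X-D/def2-TZVP//B3LYP-D3(BJ)/def2-SVP in the gas phase. Going from B3LYP-D3(BJ)/def2-SVP to ωB97X-D/def2-TZVP//B3LYP-D3(BJ)/def2-SVP, in electronic energy in the gas phase, raises the barrier, counted from the reactant at its lowest located minimum, by 5.2 kcal/mol.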